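`Br/[CH:2]=[CH:1]/[CH:3]=[CH2:9].O=C1C=CC(=O)[CH:8]=[C:4]1Cl`

Take the two bonds that have to be made, C9-C8 and C2-C4, and find their atoms in the reaction as drawn: `Br/[CH:2]=[CH:1]/[CH:3]=[CH2:9].O=C1C=CC(=O)[CH:8]=[C:4]1Cl>>O=C1C=CC(=O)[C@@H:8]2[CH2:9][CH:3]=[CH:1][C@@H:2](Br)[C@:4]12Cl`. As drawn, from left to right, this step is a Diels-Alder reaction. What are the two molecules? The left one is the diene, an open chain of four carbons: C9 is a terminal methylene carbon double-bonded to C3, C3 is singly bonded to C1, and C1 is double-bonded to C2, which carries a bromine atom and one hydrogen. The right one is the dienophile, a six-membered carbon ring with two carbonyl groups opposite each other. Its reacting double bond is C8-C4: C8 carries one hydrogen, C4 carries a chlorine atom, and each of the two stands next to a carbonyl carbon. What must you do to the bonds of the diene and the dienophile? C9-C3 drops to a single bond, C1-C2 drops to a single bond, C8-C4 drops to a single bond, and C3-C1 rises to a double bond. At the saddle point the reacting atoms form a ring of six atoms, and its shape is exo: the rest of the dienophile's ring, the ring that holds C8 and C4, points away from C3 and C1. The product has a new six-membered carbon ring that shares C8-C4 with the old one, and in it C4 bears chlorine and C2 bears bromine. The two barriers are taken from the separated molecules; one level serves throughout, B3LYP-D3(BJ)/def2-SVP, for geometries and harmonic frequencies too; free energies are for ideal gases at 1 atm each, 298.15 K; in this class two molecules meet at the saddle point. Zero-point energy, thermal enthalpy and entropy all change on the way up; the first two changes, and minus the temperature times the third, make the electronic barrier a free energy of activation. +15.2 kcal/mol: that is the correction of this step, whose barrier is 10.0 kcal/mol in electronic energy and 25.2 kcal/mol in free energy. The entropy term alone comes to +14.4 kcal/mol: at the saddle point two molecules move as one unit, and free motion has turned into vibration. Counted over 3,917 of the class's steps, the correction has a median of +15.0 kcal/mol; the middle four fifths reach from +14.2 kcal/mol to +15.8 kcal/mol; the step told here lies inside that range. For a further step of the class: its electronic barrier plus 15.0 kcal/mol, margin 0.8 kcal/mol: enough in at least four of five counted steps. Here: 25.0 kcal/mol by the sum, 25.2 kcal/mol by the calculation: 0.2 kcal/mol apart, inside the margin. B3LYP-D3(BJ)/def2-SVP puts this step's electronic barrier too low: on the same geometries ωB97M-V/def2-TZVP gives 17.4 kcal/mol.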